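What could the forecaster know before any calculation? It had the two structures, the bonds that change, the level and the medium. It had no energy, no length and no bond order. The step as drawn is `CC(C)(C)[C:10]1=[C:7](c2cccnc2)[C:6](=[O:3])[C:5](=[O:2])[O:1]1>>CC(C)(C)[C:10]([C:7](c1cccnc1)=[C:6]=[O:3])=[O:1].[C-:5]#[O+:2]`.

As drawn, from left to right, this step is a loss of carbon monoxide from a furan-2,3-dione to an alpha-oxoketene.

What can be read off the drawing? The reactant is a five-membered ring. Its ring atoms are O1, C5, C6, C7 and C10. C5 carries O2 and C6 carries O3, while the pyridine ring sits on C7 and the tert-butyl group on C10. O1-C5 and C5-C6 break, and C5 leaves with O2 as carbon monoxide. No bond forms. In the remaining chain, C10-O1 rises to a double bond, C7-C10 drops to a single bond and C6-C7 rises to a double bond; in the departing unit, C5-O2 rises to a triple bond.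

What did the forecaster make of this? The forecaster reasoned that the whole cost of the step would be the lengthening of the two bonds at C5. It thought that growing conjugation of the ketene with the new ketone and the pyridyl ring would repay part of that cost. The forecaster assumed that the tert-butyl group and the pyridyl ring would lower the barrier somewhat. The forecaster inferred the height of the barrier from that balance.

The forecaster judged C5-C6 to be a weak and polarized single bond between two carbonyl carbons. It reasoned that O1-C5 would keep partial double-bond character and stay clearly bonded at the transition state. A markedly stretched C5-C6 bond and a more modestly stretched O1-C5 bond should stand at that point. The forecaster thought that the loss of a small stable diatomic would pull the transition state toward the reactant side. It argued that the bond stretching needed would hold it near the middle. The forecaster concluded that the position would be central.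

Three things now have to be known: how long the two bonds are at the saddle point, how much of each bond is left there, and what the climb costs.

Take O1-C5. The calculation starts from an O1-C5 distance of 1.38 Å at the reactant end of the path and arrives at an O1-C5 distance of 2.11 Å at the transition state.

The forecast of 1.72 Å for O1-C5 was 0.39 Å too short.

And the bond between the two carbonyl carbons? The optimised reactant has a C5-C6 distance of 1.55 Å at the reactant end of the path, and the saddle point has a C5-C6 distance of 2.16 Å at the transition state.

The forecast of 2.05 Å for C5-C6 was 0.11 Å too short, which counts as a hit.

A length is one measure; how much bonding is left at the saddle point is another. The charges are IAO charges and the bond orders are of Wiberg's kind, in the IAO basis, at B3LYP-D3(BJ)/def2-SVP. On that measure, the bond order of O1-C5 at the transition state, 0.22, is smaller than that of C5-C6, 0.30. How much of the journey does that represent? O1-C5 has covered 78% of the way to its product bond order at the transition state, and C5-C6 has covered 66% of the way to its product bond order. On average the two breaking bonds stand at 72% of their change in bond order. The blind forecast that the transition state would be central does not hold: the saddle point is late.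

Is there any hidden stop along the way? The path has a single stage.

What has happened meanwhile to the atoms that stay bonded? In the chain, the saddle point has an O1-C10 bond order of 1.64 at the transition state and a C7-C10 bond order of 1.16. Toward the ketene end stand a C6-C7 bond order of 1.44 and a C6-O3 bond order of 1.98. The departing unit has a C5-O2 bond order of 2.41.

Charges need a starting value beside them, so each atom is given at both points. C5 carries a charge of 0.47 e on C5 at the reactant end of the path and then a charge of 0.25 e on C5 at the transition state. C6 carries a charge of 0.30 e on C6 at the reactant end of the path and then a charge of 0.43 e on C6 at the transition state. O1 carries a charge of -0.32 e on O1 at the reactant end of the path and then a charge of -0.41 e on O1 at the transition state.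

That leaves the cost, and an energy needs its terms stated. Unless something else is named, an energy here is a free energy (harmonic, 1 atm) at ωB97X-D/def2-TZVP on geometries from B3LYP-D3(BJ)/def2-SVP in the gas phase, and a barrier is counted from the minimum at the reactant end of the path. Between the two ends of the step, the calculation has a reaction energy in free energy (harmonic, 1 atm) between the minima at the two ends of the path at ωB97X-D/def2-TZVP//B3LYP-D3(BJ)/def2-SVP in the gas phase that comes to 10.0 kcal/mol. How high is the pass itself? The climb comes out as a 31.1 kcal/mol barrier in free energy (harmonic, 1 atm) above the minimum at the reactant end of the path at ωB97X-D/def2-TZVP//B3LYP-D3(BJ)/def2-SVP in the gas phase. The blind forecast of 31.0 kcal/mol for the barrier in free energy (harmonic, 1 atm) above the minimum at the reactant end of the path at ωB97X-D/def2-TZVP//B3LYP-D3(BJ)/def2-SVP in the gas phase was 0.1 kcal/mol too low, which counts as a hit.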